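Start with the drawing: `c1cc(N2[CH2:5][CH:6]=[CH:9][CH2:3]2)ccn1>>c1cc(-n2[cH:5][cH:6][cH:9][cH:3]2)ccn1.[H][H]`. C5 and C3 each sit directly on the ring nitrogen, and both are methylene carbons. That same nitrogen carries a six-membered ring with a nitrogen of its own, joined through the carbon opposite that second nitrogen. Next to C5 stands C6, next to C3 stands C9, and C6 and C9 share the carbon-carbon double bond of the reactant. H5 is one of the two hydrogens on C5, and H3 is one of the two hydrogens on C3.

Ring count for later: the reactant `C1=CCN(c2ccncc2)C1` has a five-membered ring with one nitrogen and four carbons, plus the six-membered ring on its nitrogen. Both rings keep their sizes in the product.

So what has to happen to arrive at the product `[cH:9]1[cH:6][cH:5]n(-c2ccncc2)[cH:3]1`? Each methylene carbon gives up one hydrogen: H5-C5 breaks and C3-H3 breaks. C5 and C3 are linked through the ring nitrogen, and they stay that way. The two departing hydrogens end up bonded to each other: H5-H3 forms, and they leave as `[H][H]`.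

Then the carbon skeleton. Read along the chain C5, C6, C9, C3. Drawn with alternating bonds, the product ring has its double bonds at the two ends of this chain, where the reactant has its double bond in the middle. C5-C6 gains double-bond character, C9-C3 gains double-bond character, and C6-C9 drops to a single bond. The six-membered ring and its link to the five-membered ring stand outside the list of bonds that change.

How high is the pass between these structures?

Each number in a solvent rests on single points at the gas-phase geometries, in electronic energy at B3LYP-D3(BJ)/def2-SVP, and is set against the gas phase; the barrier is counted from the minimum at the reactant end of the path; up to 0.5 kcal/mol counts as about the same. For this step the calculation finds a barrier of 56.4 kcal/mol in the gas phase. With the conductor-like model, acetonitrile raises the barrier by 0.2 kcal/mol; toluene raises it by 0.1 kcal/mol: both count as about the same as in the gas phase. With SMD, acetonitrile raises the barrier by 0.5 kcal/mol; toluene raises it by 0.5 kcal/mol: both count as about the same as in the gas phase. For each solvent the two continuum models, the conductor-like one and SMD, give barriers within 0.5 kcal/mol of each other. The charges are IAO charges. The named atoms are the four ring carbons C5, C6, C9 and C3 and the two hydrogens H5 and H3, and at them H5-C5 and C3-H3 break, H5-H3 forms, C5-C6 and C9-C3 gain double-bond character, and C6-C9 drops to a single bond. At the transition state the named atoms bear 0.31 e less charge, signs aside, than at the reactant end of the path. Of every 100 steps computed alike whose named atoms bear over 0.10 e less charge, signs aside, at the transition state, acetonitrile in the conductor-like model lowers the barrier in 31, leaves it about the same in 35 and raises it in 34: this step is one of the 35 with about the same barrier; in SMD acetonitrile leaves this step's barrier about the same.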